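On seeing the structures, the forecaster thought of a carbamoyl carbon shifting across the allyl framework, coupled to a ring closure. The reactant is `C=CCNC(N)=O` and the product is `NC(=O)CC1CN1`; with labels the step reads `N[C:3](=O)[NH:5]C[CH:2]=[CH2:9]>>N[C:3](=O)[CH2:9][CH:2]1C[NH:5]1`. As drawn, C3 is the carbonyl carbon, bonded in the reactant to N5, and C2 and C9 are the two alkene carbons, with C9 at the terminus. Between the two drawings N5-C3 breaks, C3-C9 forms, and N5-C2 forms and closes a three-membered ring. The four reacting atoms make up a ring of four atoms at the saddle point.

The forecaster reasoned that a shift through so small a cyclic arrangement should be poorly suited to making and breaking sigma bonds in one motion. It reasoned that the bond to be broken would be strengthened by delocalisation of the nitrogen lone pair into the carbonyl group, and, mistakenly, that the amino group on the same carbon would stiffen it further; in fact that amino group competes to donate into the carbonyl and so lessens the bond's double-bond character. The forecaster judged that only the pairing of an electrophilic carbonyl carbon with a nucleophilic alkene terminus would help the new carbon-carbon bond. It expected that a three-membered ring in the product would offer no large release of energy to relieve the cost. From these reasons the forecaster concluded that the barrier would be high. For the geometry, the forecaster pictured the breaking bond as stretched beyond its normal length but not yet gone. The forming carbon-carbon bond was expected to be the longer of the two, since the forecaster thought that such bonds form from farther out. The forecaster assumed that breaking and making would be about equally advanced, so it expected a central transition state.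

The geometry comes before the energies. The calculation gives C3-C9 at 1.94 Å and N5-C2 at 1.75 Å and N5-C3 at 1.60 Å at the transition state. For what follows on bonding, the bond orders are of Wiberg's kind, in the IAO basis and the charges are IAO charges, at B3LYP-D3(BJ)/def2-SVP on the data set's geometries. At the saddle point the calculation finds C3-C9 with a bond order of 0.51 at the transition state, N5-C2 with a bond order of 0.58 and N5-C3 with a bond order of 0.73. The former double bond appears as C2-C9 with a bond order of 1.22. Expressed as shares of each bond's change: C3-C9 stands at 53% of its change in bond order, and N5-C3 stands at 36% of its change in bond order. For the bonds to the carbonyl carbon, at the transition state, N5-C3 is less advanced than C3-C9. As an average, the three forming and breaking bonds have made 49% of their change in bond order on average at the transition state. The charges at the two carbons that become bonded are a charge of 0.48 e on C3 and a charge of -0.43 e on C9.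

A convention is needed for the energies: barriers are counted from the reactant as the data set optimised it on its own; unless something else is named they are given in electronic energy, in the gas phase, at B3LYP-D3/TZVP. The RGD1 data set gives the energies, at B3LYP-D3/TZVP; ours, on the set's geometries, are the bond orders and charges, at B3LYP-D3(BJ)/def2-SVP; the set assigned the saddle point to this reaction with a trained classifier, and it reports no path followed from it at a DFT level. What is shown is therefore a set of stationary structures and their energies. For the forward direction the calculation gives a barrier of 80.8 kcal/mol in electronic energy at B3LYP-D3/TZVP in the gas phase (above the reactant as the data set optimised it on its own). Between the two sides it gives a reaction energy in electronic energy at B3LYP-D3/TZVP in the gas phase (between the molecules of the two sides, each as the data set optimised it on its own) that comes to 19.1 kcal/mol. For the back reaction it gives a 61.7 kcal/mol reverse barrier in electronic energy at B3LYP-D3/TZVP in the gas phase (above the product as the data set optimised it on its own).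

The verdicts can be taken item by item. On the forming carbon-carbon bond: the blind forecast of 2.15 Å for C3-C9 at the transition state was 0.21 Å too long. On the breaking bond: the forecast of 2.00 Å for N5-C3 was 0.40 Å too long. On the position of the saddle point: the blind forecast that the transition state would be central holds: the saddle point is central. On the barrier: the blind forecast of 55.0 kcal/mol for the barrier in electronic energy at B3LYP-D3/TZVP in the gas phase (above the reactant as the data set optimised it on its own) was 25.8 kcal/mol too low.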